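`CCOC(=O)[C:4]1=[CH:8][CH2:2][S:6](=O)(=O)[CH2:9][CH:3]=[C:10]1C>>CCOC(=O)/[C:4]([CH:8]=[CH2:2])=[C:10](\C)[CH:3]=[CH2:9].O=[S:6]=O`

`CCC(=O)[C:4]1=[CH:8][CH2:2][S:6](=O)(=O)[CH2:9][CH:3]=[C:10]1C>>CCC(=O)/[C:4]([CH:8]=[CH2:2])=[C:10](\C)[CH:3]=[CH2:9].O=[S:6]=O`

Each of the two reactions drawn here, read from left to right, is a cheletropic loss of sulfur dioxide from a 2,7-dihydrothiepine 1,1-dioxide to a hexa-1,3,5-triene whose middle double bond is cis along the chain.

The two structures differ in one group, the substituent on C4. In the ethoxycarbonyl member that group is an ethyl ester: its carbonyl carbon is bonded to C4 and to the oxygen of an ethoxy unit. In the propanoyl member the carbonyl carbon is bonded to C4 and to the methylene carbon of an ethyl group. Each reactant is a seven-membered ring of six carbon atoms and one sulfur atom, and the sulfur atom bears two oxygen atoms. The ring runs from S6 through C2, C8, C4, C10, C3 and C9 back to S6. Double bonds join C4 to C8 and C10 to C3, and C10 bears a methyl group. Two bonds break, C2-S6 and C9-S6, and S6 leaves the ring with its two oxygen atoms. C2-C8, C3-C9 and C4-C10 rise to double bonds; C8-C4 and C10-C3 drop to single bonds. C4 is an end of neither breaking bond: C8 stands between C4 and C2, while C10 and C3 stand between C4 and C9. C4 is, however, an end of two bonds that change between single and double. The products are sulfur dioxide and an open chain of six carbon atoms with double bonds at C2-C8, C4-C10 and C3-C9, carrying the methyl group on C10 and the varied group on C4.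

Both kinds of energy are asked on one set of geometries, optimised at B3LYP-D3(BJ)/def2-SVP, with the harmonic frequencies from there; the barriers are told at B3LYP-D3(BJ)/def2-SVP, in the gas phase, all of them; no lower barrier is named where the two lie within 1.0 kcal/mol; the two barriers have one kind of zero: the reactant at its lowest located minimum; 298.15 K and 1 atm, ideal gas, are the conditions of the free energies.

In electronic energy the calculation gives 22.6 kcal/mol for the ethoxycarbonyl member and 24.3 kcal/mol for the propanoyl member; the ethoxycarbonyl member's is the lower by 1.7 kcal/mol.

The barriers in free energy are 18.3 kcal/mol for the ethoxycarbonyl member and 20.3 kcal/mol for the propanoyl member: the ethoxycarbonyl member has the lower one, by 2.0 kcal/mol.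

With the change of the kind of energy the ethoxycarbonyl member's barrier moves by -4.3 kcal/mol and the propanoyl member's by -4.0 kcal/mol; with its sign, as the propanoyl member's barrier less the ethoxycarbonyl member's, the gap reads +1.7 kcal/mol and then +2.0 kcal/mol: a move of 0.3 kcal/mol.

With 128 pairs of 92 reactions of this class counted, the sizes of the moves have these medians: 4.3 kcal/mol for a barrier, 0.4 kcal/mol for a gap; for eight of ten gaps the move is 0.8 kcal/mol or less; among the 67 pairs with a called gap in electronic energy the order is the same in free energy for 53, the other way round for none and too close to call for 14; this pair is one of those counted.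

As for a further pair of this class, carry the gap over from electronic energy to free energy unchanged and allow 0.8 kcal/mol, which covers eight cases of ten; the barriers themselves move at least twice as far: 4.3 kcal/mol in the median against 0.4 kcal/mol; the 0.8 kcal/mol comes from the spread of the gaps' moves and holds nothing of the error of the harmonic treatment.

The gap of this pair moves by 0.3 kcal/mol, which lies within the 0.8 kcal/mol of eight in ten; the ethoxycarbonyl member has the lower barrier in electronic energy and in free energy alike: the order holds.

How often such an estimate holds was counted on some computed cases of the class; for further cases it may hold less often.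

On the same geometries the more reliable ωB97M-V/def2-TZVP gives electronic barriers of 39.8 kcal/mol for the ethoxycarbonyl member and 41.4 kcal/mol for the propanoyl member.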